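The bonds that have to be made and broken are read from the labelled reaction `CO[C:4]1=[N:9][C@H:5](C2OCCO2)[CH2:8]1>>CO[C:4](/[N:9]=[CH:5]\C1OCCO1)=[CH2:8]`. As drawn, from left to right, this step is a four-electron ring opening of a 1-azetine. One bond is lost outright, C8-C5, and no pair of atoms that was unbonded in the reactant becomes bonded. The other three changes fall on bonds present on both sides: C8-C4 rises to a double bond, N9-C5 rises to a double bond, and C4-N9 drops to a single bond.

The reactant is a neutral cyclic imino ether, and its ring has four atoms. Going round that ring, the members are C4, N9, C5 and C8: C4 is doubly bonded to N9, N9 singly bonded to C5, C5 singly bonded to C8, and C8 singly bonded back to C4. C4 carries a methoxy group and no hydrogen. N9 carries no substituent. C5 carries one hydrogen and a dioxolane substituent, attached through its acetal carbon, the carbon between the two oxygens of that substituent. C8 is a methylene group with no substituent. The dioxolane ring has five atoms, and none of its bonds changes in this step.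

The product is an open chain in which C8, C4, N9 and C5 stand in a row, with C8 and C5 as its two ends. C8 is a terminal methylene group doubly bonded to C4, and C4 keeps its methoxy group, so this end of the chain is an enol ether. N9 and C5 form an imine double bond, and C5 keeps its hydrogen and its dioxolane substituent. The single bond C4-N9 links the two double bonds. C5 is a stereocentre in the reactant and a doubly bonded carbon in the product. The N9-C5 double bond is drawn with C4 and the acetal carbon on the same side. C8 keeps its two hydrogens and C5 its one, so no hydrogen moves, and the product is an isomer of the reactant.

How far a bond has come means the share that it has made of its change in Wiberg bond order between the path's two ends; energies are electronic, at B3LYP-D3(BJ)/def2-SVP, in the gas phase, counted from the minimum at the reactant end of the path. The step has a barrier of 38.1 kcal/mol and a reaction energy of +6.4 kcal/mol. The saddle point has C8-C5 at 2.19 Å (bond order 0.52). The breaking bond has come 52% of its way at the saddle point; the 284 steps of its class computed alike show a median of 46%, eight of ten between 44% and 50%: this step lies over the upper end of that span. Up to a reaction energy of -6.2 kcal/mol, their median, these steps make up the more downhill half, with saddle points at a median of 45%; the other half at 47%: in this class the bonds have come less far at the saddle points of the more downhill steps; this step is of the less downhill half. Three classes computed alike, in the order of their median reaction energies, each with that median and with the median of how far the bonds have come at its saddle points: 65 steps of the kind a loss of carbon dioxide from a dioxazolone to an isocyanate (the Lossen type): -46.0 kcal/mol, 45%; 2,117 steps of the kind a Claisen-type [3,3]-sigmatropic rearrangement of an allyl vinyl or allyl aryl ether, sulfide or amine: -16.3 kcal/mol, 44%; this step's own class, 284 steps: -6.2 kcal/mol, 46%. Eight of ten or more of the steps of this step's class keep within 4 points of its median; allow for as much on a next step of the class; less far the more downhill that next step is.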